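`[CH:1]#[N+:8][S-:3].C[C:6]1=[CH:2]CCC1=O>>C[C@@:6]12C(=O)CC[C@@H:2]1[S:3][N:8]=[CH:1]2`

`FC(F)[C:1]#[N+:8][S-:3].C[C:6]1=[CH:2]CCC1=O>>C[C@:6]12C(=O)CC[C@H:2]1[S:3][N:8]=[C:1]2C(F)F`

The two reactions drawn here belong to one class: read from left to right, each is a 1,3-dipolar cycloaddition of a nitrile sulfide to an alkene.

Swap one group and the hydrogen member becomes the difluoromethyl member: the hydrogen on C1 of the nitrile sulfide gives way to a difluoromethyl group. C1 is itself a reacting atom, so the changed group stands directly on a carbon that gains a bond. In both members the nitrile sulfide is a three-atom chain: C1 is triple-bonded to N8, which carries a positive charge, and N8 is bonded to S3, which carries a negative charge. The partner is the same in both, a cyclopentenone. One carbon of its ring double bond, C6, carries a methyl group and is bonded to the ketone carbon; the other, C2, carries one hydrogen. Two bonds form: C1-C6 and S3-C2. No bond breaks outright. C1-N8 drops to a double bond, and C6-C2 drops to a single bond. Each product has two five-membered rings sharing one bond: the ketone ring and a new ring holding one sulfur and one nitrogen. The new ring keeps a carbon-nitrogen double bond, and the carbon of that bond carries a hydrogen in the hydrogen member's product and the difluoromethyl group in the difluoromethyl member's product.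

The kind of energy and the medium stay the same throughout: electronic energy, in the gas phase; at 1.0 kcal/mol or less a gap counts as too close to call; for either member a barrier is the height above the separated molecules; no structure is optimised anew for either level: the geometries are those of B3LYP-D3(BJ)/def2-SVP.

At M06-2X/def2-TZVP one finds a barrier of 8.8 kcal/mol for the hydrogen member and of 6.4 kcal/mol for the difluoromethyl member: the two lie 2.4 kcal/mol apart, and the difluoromethyl member has the lower barrier.

The hydrogen member's barrier stands at 7.5 kcal/mol and the difluoromethyl member's at 4.6 kcal/mol at ωB97M-V/def2-TZVP; between the two lies a gap of 2.9 kcal/mol, the difluoromethyl member being the lower.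

The hydrogen member's barrier moves by -1.3 kcal/mol from M06-2X/def2-TZVP to ωB97M-V/def2-TZVP, the difluoromethyl member's by -1.8 kcal/mol; taken as the difluoromethyl member's barrier less the hydrogen member's, the gap is -2.4 kcal/mol at M06-2X/def2-TZVP and -2.9 kcal/mol at ωB97M-V/def2-TZVP, a move of 0.5 kcal/mol.

With 1,039 pairs of 586 reactions of this class counted, 1.3 kcal/mol is the median size of a barrier's move and 0.3 kcal/mol that of a gap's; eight of ten gaps move by 0.5 kcal/mol or less; counted over the 696 pairs whose gap is called at M06-2X/def2-TZVP: the same order at ωB97M-V/def2-TZVP in 641, the other order in none, too close to call in 55; this pair is one of those counted.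

With a further pair of the class in view, the gap at M06-2X/def2-TZVP carries over to ωB97M-V/def2-TZVP as it is, within 0.5 kcal/mol in eight cases of ten; a single barrier is another matter: its median move, 1.3 kcal/mol, is at least twice the gap's, 0.3 kcal/mol; what is counted is what the change of level does to a pair's gap, not the error of either level.

Here the gap moves by 0.5 kcal/mol, which is within the allowance of 0.5 kcal/mol; the order of the two holds, with the difluoromethyl member the lower at M06-2X/def2-TZVP as at ωB97M-V/def2-TZVP.

How often such an estimate holds was counted on some computed cases of the class; for further cases it may hold less often.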